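`CC[S+:7]([CH2:1][CH3:5])[CH-:9]c1c(F)c(F)c(F)c(F)c1F>>[CH2:5]=[CH2:1].CC[S:7][CH2:9]c1c(F)c(F)c(F)c(F)c1F`

`CC[S+:7]([CH2:1][CH3:5])[CH-:9]c1ccncc1>>[CH2:5]=[CH2:1].CC[S:7][CH2:9]c1ccncc1`

Taken from left to right as drawn, each of the two reactions is an alpha',beta elimination of a free sulfonium ylide over five centres, the ylide carbon taking the beta hydrogen, giving an alkene and a sulfide.

The single change between the two structures is the group on C9: a pentafluorophenyl group in the pentafluorophenyl member, a 4-pyridyl group in the 4-pyridyl member. The first is a benzene ring with fluorine on all five remaining ring positions. The second is a six-membered ring with one nitrogen atom, which stands opposite the ring carbon bonded to C9. The left-hand side of each reaction holds one molecule. In it, S7 carries a positive formal charge and C9 a negative one; S7 is bonded to C9 and to C1, C1 is bonded to C5, and C5 bears H5. The right-hand side holds two molecules: ethene, built from C5 and C1, and a neutral sulfide in which S7 is bonded to C9 and C9 bears the former H5. The bond H5-C9 forms, and it is the one new bond to a hydrogen. The bonds H5-C5 and C1-S7 break, and C5-C1 rises to a double bond. Both formal charges are gone on the right-hand side. The changed group sits directly on C9 on both sides, and C9 is an atom whose bonds change. On the left-hand side, C1 and C5 are reached from the group through C9 and S7. On the right-hand side the group stands in the sulfide, and the ethene carries no part of it.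

One definition serves both members: right-hand side less left-hand side, taken between the separate, relaxed molecules of the two sides; a difference of 1.0 kcal/mol or less is too close to call; above that, the lower reaction energy is the more negative or less positive one; the reaction energies compared are electronic ones, from the single level B3LYP-D3(BJ)/def2-SVP; the same structures, those optimised in the gas phase, are used in both media. The pentafluorophenyl member's reaction energy in the gas phase amounts to -18.5 kcal/mol, the 4-pyridyl member's to -16.6 kcal/mol; the two differ by 1.9 kcal/mol, with the pentafluorophenyl member the lower. In a conductor-like polarizable continuum model of acetonitrile the pentafluorophenyl member shows a reaction energy of -16.4 kcal/mol, the 4-pyridyl member one of -12.3 kcal/mol; the two differ by 4.1 kcal/mol, with the pentafluorophenyl member the lower. Subtracting the pentafluorophenyl member's reaction energy from the 4-pyridyl member's gives the energy of a formal exchange: the 4-pyridyl member's reaction forwards, the pentafluorophenyl member's backwards. As the medium changes, the pentafluorophenyl member's reaction energy shifts by +2.1 kcal/mol, the 4-pyridyl member's by +4.3 kcal/mol: the difference goes from +1.9 kcal/mol to +4.1 kcal/mol, a change of 2.2 kcal/mol. For this class the count runs over 45 pairs, which draw on 38 reactions: a reaction energy shifts by 0.8 kcal/mol in the median, a difference by 0.5 kcal/mol (sizes only); eight in ten differences change by 1.0 kcal/mol at most; for the 33 pairs that can be ranked in the gas phase, the ranking in the conductor-like model of acetonitrile is the same in 32, reversed in none and too close to call in 1; this pair was itself counted for the class. For a pair of the class that was not counted, no correction is applied: the difference in the gas phase is taken over in the conductor-like model of acetonitrile, and eight times out of ten that misses by 1.0 kcal/mol or less; the lower member stays the lower in 32 of 33 pairs that can be ranked; a difference changes by 0.5 kcal/mol in the median, a reaction energy on its own shifts by 0.8 kcal/mol: more, though not twice as much; the 1.0 kcal/mol reflects how the differences scatter, not how accurate the continuum model is. In this pair the difference changes by 2.2 kcal/mol, outside the rule's 1.0 kcal/mol; the pentafluorophenyl member stays the lower member, in the gas phase and in the conductor-like model of acetonitrile.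

How often such an estimate holds was counted on some computed cases of the class; for further cases it may hold less often.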